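What has to be made and broken in the step `C[C:3](C)(c1cccnc1)[c:9]1[n:1][o:5][c:4](=O)[o:6]1>>C[C:3](C)(c1cccnc1)[N:1]=[C:9]=[O:6].O=[C:4]=[O:5]`, and what stands on each side of it?

The step drawn here, read from left to right, is a loss of carbon dioxide from a dioxazolone to an isocyanate (the Lossen type).

C3-N1 has to be made, and C3-C9, N1-O5 and C4-O6 have to be broken. On the left stands one molecule, `C[C:3](C)(c1cccnc1)[c:9]1[n:1][o:5][c:4](=O)[o:6]1`. Its five-membered ring runs through C9, N1, O5, C4 and O6. Inside the ring, C9 is bonded to N1 and O6, and outside it to C3. C4 lies between O5 and O6 and carries a carbonyl oxygen outside the ring. C3 carries no hydrogen: its partners are C9, two methyl groups and a pyridine ring, which is attached at a ring carbon with one further carbon between it and the ring nitrogen.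

On the right stand two molecules. One is the isocyanate `C[C:3](C)([N:1]=[C:9]=[O:6])c1cccnc1`. In it, C3 passes from C9 to N1, and N1 has C3 and C9 as its neighbours, where the left side gives it O5 and C9. C9 now has two neighbours, N1 and O6, and C9-O6 rises to a double bond. O6 is bonded to C9 alone. The other molecule is carbon dioxide, `O=[C:4]=[O:5]`, built from C4, O5 and the carbonyl oxygen of the ring. In it, O5-C4 rises to a double bond.

The comparison is of electronic energies in the gas phase; reaction energies are differences between the separate, relaxed molecules of the two sides; both levels are run on one set of geometries, from B3LYP-D3(BJ)/def2-SVP.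

For this step the calculation gives a reaction energy of -46.4 kcal/mol at B3LYP/def2-SVP and of -42.2 kcal/mol at B3LYP-D3(BJ)/def2-SVP: the reaction energy shifts by +4.2 kcal/mol.

In this class, with 256 steps counted, the median shift is +3.5 kcal/mol and eight of ten fall between +3.2 kcal/mol and +4.2 kcal/mol; among those counted, this step lies at the upper end of that span.

On a further step of the class, the reaction energy at B3LYP-D3(BJ)/def2-SVP is estimated as the one at B3LYP/def2-SVP plus 3.5 kcal/mol; the margin is 0.7 kcal/mol, that span's farthest reach from its median; that margin is on the change of level alone.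

This step by the rule: -46.4 kcal/mol plus 3.5 kcal/mol comes to -42.9 kcal/mol, against -42.2 kcal/mol at B3LYP-D3(BJ)/def2-SVP; the difference, 0.7 kcal/mol, is inside the margin.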